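`CCC(=O)[C:6]1=[CH:3][O:5][C:2]1(C)C>>CCC(=O)[C:6]([CH:3]=[O:5])=[C:2](C)C`

`CC(C)(C)O[C:6]1=[CH:3][O:5][C:2]1(C)C>>CC(C)(C)O[C:6]([CH:3]=[O:5])=[C:2](C)C`

The two reactions shown share their class: either one, taken from left to right as drawn, is a four-electron ring opening of a 2H-oxete.

Same in both members: the left-hand side is a four-membered ring of C2, O5, C3 and C6, with two methyl groups on C2 and one hydrogen on C3, and the ring's double bond lies between C3 and C6. The right-hand side of each reaction is an open chain. O5-C2 is gone there. It is the one bond that breaks, and no new pair of atoms is joined. O5-C3, a single bond on the left-hand side, is a double bond on the right-hand side, so C3 is an aldehyde carbon there. C6-C2 is also single on the left-hand side and double on the right-hand side. C3-C6 is double on the left-hand side and single on the right-hand side. The one change from member to member is the group on C6. In the propanoyl member, C6 bears the carbonyl carbon of a propanoyl group; in the tert-butoxy member, C6 bears the oxygen of a tert-butoxy group. On both sides of both reactions the group sits directly on C6, an atom whose bonds change, and so next to C2 and C3.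

Reactants and products keep their gas-phase structures, and the solvent model is applied to these in a single-point calculation; both reaction energies are defined alike: the difference between the reactant and the product, each at its lowest located minimum, with the left-hand side subtracted; the level B3LYP-D3(BJ)/def2-SVP and electronic energy are common to the four reaction energies; reaction energies are ranked with their signs, the more negative being the lower, and not ranked at 1.0 kcal/mol or less apart. The propanoyl member's reaction energy in the gas phase amounts to -16.0 kcal/mol, the tert-butoxy member's to -26.6 kcal/mol: the tert-butoxy member is lower in reaction energy by 10.6 kcal/mol. Taken in a conductor-like polarizable continuum model of toluene, the reaction energy is -16.5 kcal/mol in the propanoyl member's case and -26.7 kcal/mol in the tert-butoxy member's, so that the tert-butoxy member lies 10.2 kcal/mol lower. The tert-butoxy member's reaction energy less the propanoyl member's equals the energy of an exchange on paper, in which the tert-butoxy member's reaction runs forwards and the propanoyl member's backwards. On going from the gas phase to the conductor-like model of toluene the reaction energy of the propanoyl member shifts by -0.5 kcal/mol, the one of the tert-butoxy member by -0.1 kcal/mol; with its sign, the difference is -10.6 kcal/mol before and -10.2 kcal/mol after the change, 0.4 kcal/mol apart. For this class the count runs over 368 pairs, which draw on 264 reactions: the median sizes are 0.5 kcal/mol for the shift of a reaction energy and 0.3 kcal/mol for the change of a difference; in eight pairs out of ten the change stays at 0.6 kcal/mol or less; for the 303 pairs that can be ranked in the gas phase, the ranking in the conductor-like model of toluene is the same in 295, reversed in none and too close to call in 8; that count includes this pair. Looking ahead to the next pair of this class, the difference in the gas phase serves as the estimate in the conductor-like model of toluene, to within 0.6 kcal/mol eight times out of ten; in 295 of the 303 ranked pairs the lower member stays the same; for a single reaction energy the median shift is 0.5 kcal/mol, above the difference's 0.3 kcal/mol yet under two times that; the accuracy of the continuum model is not what these counts test. Held against that rule, this pair's difference changes by 0.4 kcal/mol, within the rule's 0.6 kcal/mol; in the gas phase as in the conductor-like model of toluene, the lower reaction energy belongs to the tert-butoxy member.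

How often such an estimate holds was counted on some computed cases of the class; for further cases it may hold less often.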